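`COC(=O)c1ccc([C:5]2=[C:8](C)[CH2:3]O[CH2:9]2)cc1>>COC(=O)c1ccc(-[c:5]2[c:8](C)[cH:3]o[cH:9]2)cc1.[H][H]`

`CCC[C:5]1=[C:8](C)[CH2:3]O[CH2:9]1>>CCC[c:5]1[c:8](C)[cH:3]o[cH:9]1.[H][H]`

The two reactions drawn here belong to one class: read from left to right, each is a loss of dihydrogen from a five-membered ring (a 1,4-elimination across the ring).

Both reactions start from the same dihydrofuran ring, which runs from C5 through C8, C3 and the ring oxygen to C9 and back to C5. C8-C5 is drawn as the ring's double bond, and C8 bears a methyl group. C3 and C9 are methylene carbons, each bonded to the ring oxygen; H3 is one of the hydrogens on C3, and H9 is one of those on C9. The drawn changes are also common to both: H3-C3 breaks, C9-H9 breaks, and H3-H9 forms. Within the ring, C8-C5 drops to a single bond, while C3-C8 and C5-C9 each rise to a double bond. The one group that differs stands on C5, a ring carbon that bears no hydrogen and is directly bonded to C9, one of the two carbons that give up a hydrogen. In the 4-(methoxycarbonyl)phenyl member, C5 bears a benzene ring with a methoxycarbonyl group on the ring carbon opposite its link to C5. In the propyl member, C5 bears an unbranched chain of three carbons. No atom of either group gains or loses a bond. Each reaction gives dihydrogen and a furan with the methyl group on C8 and the varied group still on C5.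

The two barriers have the same kind of zero: the reactant at its lowest located minimum; two barriers that lie 1.0 kcal/mol or less apart count as too close to call; the geometries come from B3LYP-D3(BJ)/def2-SVP for both kinds of energy, the harmonic frequencies from the same level; the barriers are given at B3LYP-D3(BJ)/def2-SVP, in the gas phase, all of them; a free energy here means 298.15 K and an ideal gas at 1 atm for every molecule.

For the 4-(methoxycarbonyl)phenyl member the barrier in electronic energy is 51.1 kcal/mol, for the propyl member it is 52.3 kcal/mol; between the two lies a gap of 1.2 kcal/mol, the 4-(methoxycarbonyl)phenyl member being the lower.

In free energy the calculation gives 47.1 kcal/mol for the 4-(methoxycarbonyl)phenyl member and 48.2 kcal/mol for the propyl member: the 4-(methoxycarbonyl)phenyl member has the lower barrier, by 1.1 kcal/mol.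

From electronic energy to free energy the 4-(methoxycarbonyl)phenyl member's barrier moves by -4.0 kcal/mol and the propyl member's by -4.1 kcal/mol; the gap between the two, counted as the propyl member's barrier less the 4-(methoxycarbonyl)phenyl member's, changes from +1.2 kcal/mol to +1.1 kcal/mol, by 0.1 kcal/mol.

Over 245 counted pairs, made of 213 reactions of this class, a single barrier moves by a median of 4.0 kcal/mol, the gap of a pair by a median of 0.3 kcal/mol, signs left aside; eight of ten gaps stay within 0.6 kcal/mol; 72 of the pairs have a gap that is called in electronic energy: in free energy the order is kept in 52 of these, turned round in none and too close to call in 20; the count takes in this pair too.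

As for a further pair of this class, what the gap is in electronic energy serves as the estimate in free energy, and eight of ten stay within 0.6 kcal/mol of that; a single barrier is another matter: its median move, 4.0 kcal/mol, is at least twice the gap's, 0.3 kcal/mol; none of these numbers says how accurate the harmonic treatment is.

This pair's own move of the gap, 0.1 kcal/mol, lies within the 0.6 kcal/mol that covers eight cases of ten; and the order stands: the lower barrier is the 4-(methoxycarbonyl)phenyl member's in electronic energy and in free energy.

How often such an estimate holds was counted on some computed cases of the class; for further cases it may hold less often.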